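The labels in `CCC(=O)[N-:4][N+:5](C)=[CH2:7].C[C:8]#[CH:9]>>CCC(=O)[N:4]1[N:5](C)[CH2:7][C:8](C)=[CH:9]1` mark the reacting atoms. N4 carries a propanoyl group and the formal negative charge. N5 carries a methyl group and the formal positive charge, and C7 is a methylene end double-bonded to N5. On the other molecule, C8 bears a methyl group, and C9 is the terminal alkyne carbon with its hydrogen. The step drawn here, read from left to right, is a 1,3-dipolar cycloaddition of an azomethine imine to an alkyne. Two bonds form, C7-C8 and N4-C9. C7-N5 drops to a single bond, and C8-C9 drops to a double bond. The product holds a five-membered ring.

How high is the barrier of this step, and what becomes of that number when the kind of energy, the method or the medium changes? Unless something else is named, an energy here is an electronic energy at ωB97M-V/def2-TZVP on geometries from B3LYP-D3(BJ)/def2-SVP in the gas phase and a barrier is counted from the separated molecules. The calculation finds a 15.1 kcal/mol barrier at ωB97M-V/def2-TZVP//B3LYP-D3(BJ)/def2-SVP in the gas phase, in electronic energy, above the separated molecules. With zero-point energy included, the step has a 16.4 kcal/mol barrier at ωB97M-V/def2-TZVP//B3LYP-D3(BJ)/def2-SVP in the gas phase, in electronic energy with zero-point energy, above the separated molecules. Enthalpy brings a 15.9 kcal/mol barrier at ωB97M-V/def2-TZVP//B3LYP-D3(BJ)/def2-SVP in the gas phase, in enthalpy, above the separated molecules. Free energy comes next, with a 27.7 kcal/mol barrier at ωB97M-V/def2-TZVP//B3LYP-D3(BJ)/def2-SVP in the gas phase, in free energy (harmonic, 1 atm), above the separated molecules. The change of standard state gives a 25.8 kcal/mol barrier at ωB97M-V/def2-TZVP//B3LYP-D3(BJ)/def2-SVP in the gas phase, in free energy (harmonic, 1 M), above the separated molecules. The treatment of low modes after Grimme places each vibration's entropy between that of a harmonic oscillator and that of a free rotor, closer to the rotor the softer the vibration, while zero-point energy and enthalpy stay harmonic. That treatment yields a 28.1 kcal/mol barrier at ωB97M-V/def2-TZVP//B3LYP-D3(BJ)/def2-SVP in the gas phase, in free energy (low modes after Grimme, 1 atm), above the separated molecules. At the molar standard state, the step has a 26.2 kcal/mol barrier at ωB97M-V/def2-TZVP//B3LYP-D3(BJ)/def2-SVP in the gas phase, in free energy (low modes after Grimme, 1 M), above the separated molecules.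

Now the method of calculation: level after level on the same structures (the saddle point and the minima on both sides, from B3LYP-D3(BJ)/def2-SVP), the barrier in electronic energy above the separated molecules in the gas phase reads 10.4 kcal/mol at B3LYP-D3(BJ)/def2-SVP, 15.8 kcal/mol at M06-2X/def2-TZVP, 9.4 kcal/mol at PBE0-D3(BJ)/def2-SVP, 14.9 kcal/mol at ωB97X-D/6-311+G(d,p) and 15.1 kcal/mol at ωB97M-V/def2-TZVP. Each change of method has its own shift: in electronic energy in the gas phase, the change from B3LYP-D3(BJ)/def2-SVP to M06-2X/def2-TZVP//B3LYP-D3(BJ)/def2-SVP raises the barrier, counted from the separated molecules, by 5.4 kcal/mol. Likewise, in electronic energy in the gas phase, the change from B3LYP-D3(BJ)/def2-SVP to ωB97X-D/6-311+G(d,p)//B3LYP-D3(BJ)/def2-SVP raises the barrier, counted from the separated molecules, by 4.5 kcal/mol. The remaining functional gives a third case: in electronic energy in the gas phase, the change from B3LYP-D3(BJ)/def2-SVP to PBE0-D3(BJ)/def2-SVP//B3LYP-D3(BJ)/def2-SVP moves the barrier, counted from the separated molecules, by 1.0 kcal/mol: the two values count as about the same.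

A continuum solvent is the last change: going from the gas phase to a conductor-like polarizable continuum model of toluene at B3LYP-D3(BJ)/def2-SVP, in electronic energy, raises the barrier, counted from the separated molecules, by 1.3 kcal/mol, and going from the gas phase to the SMD (solvation model based on density) continuum model of toluene at B3LYP-D3(BJ)/def2-SVP, in electronic energy, moves the barrier, counted from the separated molecules, by 1.0 kcal/mol: the two values count as about the same. The other solvent gives a further pair: going from the gas phase to a conductor-like polarizable continuum model of acetonitrile at B3LYP-D3(BJ)/def2-SVP, in electronic energy, raises the barrier, counted from the separated molecules, by 2.3 kcal/mol, and going from the gas phase to the SMD (solvation model based on density) continuum model of acetonitrile at B3LYP-D3(BJ)/def2-SVP, in electronic energy, raises the barrier, counted from the separated molecules, by 1.9 kcal/mol.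

The path leads to the ring `CCC(=O)N1C=C(C)CN1C`. The step shows a -57.6 kcal/mol reaction energy at B3LYP-D3(BJ)/def2-SVP in the gas phase, in electronic energy, between the minima at the two ends of the path. The step also shows a -58.0 kcal/mol reaction energy at ωB97M-V/def2-TZVP//B3LYP-D3(BJ)/def2-SVP in the gas phase, in electronic energy, between the minima at the two ends of the path.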